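`Cc1cc(Cl)c[n:9]c1.Clc1ccc([C:3](=[O:4])[O:7][OH:8])cc1`

The bonds to make and to break lie among N9, O8, O7, H8 and O4: read them off the reaction as drawn, `Cc1cc(Cl)c[n:9]c1.Clc1ccc([C:3](=[O:4])[O:7][OH:8])cc1>>Cc1cc(Cl)c[n+:9]([O-:8])c1.Clc1ccc([C:3]([OH:4])=[O:7])cc1`. The step drawn here, read from left to right, is an oxidation of a pyridine at nitrogen to its N-oxide by a peracid. What has to be made? Two new bonds, N9-O8 and H8-O4. What has to be broken? Two bonds of the peracid, O8-O7 and O8-H8. Now take the molecules one at a time. The pyridine `Cc1c[n:9]cc(Cl)c1` is a six-membered ring with one nitrogen, N9, which is neutral and bonded to its two ring carbons and to nothing else. Each of those two carbons bears a hydrogen. The next ring carbon on one side of N9 carries a methyl group, the next one on the other side carries a chlorine, and a single ring carbon with its hydrogen stands between these two groups. The peracid `[O:4]=[C:3]([O:7][OH:8])c1ccc(Cl)cc1` has a chain on a benzene ring: the ring bears C3, C3 is double-bonded to O4 and single-bonded to O7, O7 is joined to O8, and O8 carries H8. A chlorine stands on the ring carbon across from the one bearing C3. Which oxygen becomes bonded to N9? O8, the end atom of the chain. In the first product, `Cc1cc(Cl)c[n+:9]([O-:8])c1`, N9 has a formal positive charge and O8, bonded to N9 alone, a formal negative charge. The second product is the carboxylic acid `[O:7]=[C:3]([OH:4])c1ccc(Cl)cc1`: C3-O4 drops to a single bond, O7-C3 rises to a double bond, and O4 now bears the former H8. In the steps of this class two molecules meet at the saddle point; either barrier is a height above the separated molecules; energies, harmonic frequencies and geometries are from B3LYP-D3(BJ)/def2-SVP, each gas ideal, 1 atm, 298.15 K. The Gibbs free energy of activation is the electronic barrier plus the changes in zero-point energy and thermal enthalpy, plus the entropy term, which is minus the temperature times the change in entropy. This step has an electronic barrier of 11.3 kcal/mol; in free energy it stands at 21.3 kcal/mol: a correction of +10.0 kcal/mol. Two molecules become one unit at the saddle point, so free motion turns into vibration: the entropy term alone comes to +10.1 kcal/mol. Four in five corrections among 58 counted steps of this class fall between +9.7 kcal/mol and +12.4 kcal/mol; the median is +10.2 kcal/mol; the step told here lies inside that range. Once 10.2 kcal/mol was added, the electronic barrier came within the margin, 2.2 kcal/mol, of the barrier in free energy in at least four of five counted steps; estimate a further step likewise. Here: 21.5 kcal/mol by the sum, 21.3 kcal/mol by the calculation: 0.2 kcal/mol apart, inside the margin.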